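The acetamido member is `C/[N+:2]([CH2-:7])=[CH:9]/C#N.CC(=O)N[CH:5]=[CH2:4]>>CC(=O)N[C@H:5]1[CH2:7][N:2](C)[C@@H:9](C#N)[CH2:4]1`, and the cyclopropyl member is `C/[N+:2]([CH2-:7])=[CH:9]/C#N.C1CC1[CH:5]=[CH2:4]>>C[N:2]1[CH2:7][C@@H:5](C2CC2)[CH2:4][C@H:9]1C#N`. Taken from left to right as drawn, the one reaction is a 1,3-dipolar cycloaddition of an azomethine ylide to an alkene and so is the other.

One group is exchanged between the two reactions: C5 carries an acetamido group in the acetamido member and a cyclopropyl group in the cyclopropyl member. The left-hand side of each reaction holds two separate molecules. One is the same in both: an azomethine ylide whose nitrogen N2 bears a methyl group and a formal positive charge, is bonded to the methylene end C7 with its formal negative charge, and is doubly bonded to C9, which bears a cyano group. The other is an alkene with the double bond C4-C5, where C4 is a terminal methylene carbon. The right-hand side of each reaction is one molecule with a five-membered ring of N2, C7, C5, C4 and C9. Two bonds are new there, C9-C4 and C7-C5. C4-C5 drops to a single bond. The carbon-nitrogen double bond at C9 is a single bond on the right-hand side, and the formal charges are gone. The exchanged group stands directly on C5, an atom whose bonds change: on the left-hand side an alkene carbon, on the right-hand side a ring atom joined to C7 and C4. The acetamido group is attached to C5 through its nitrogen, the cyclopropyl group through a carbon of its three-membered ring.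

The level B3LYP-D3(BJ)/def2-SVP and the gas phase are common to the four reaction energies; two reaction energies within 1.0 kcal/mol of each other are too close to call; otherwise the more negative one is named as the lower; the four numbers rest on the structures optimised at B3LYP-D3(BJ)/def2-SVP, on which the harmonic frequencies are computed at the same level; either member's reaction energy is a difference between the separate, relaxed molecules of the two sides: right-hand side less left-hand side; free energy is meant at 298.15 K, with each molecule as an ideal gas at 1 atm; two molecules end as one in both reactions: translation and rotation are given up for vibration, a loss of entropy that the free energy counts and the electronic energy does not. In electronic energy the reaction energy of the acetamido member is -54.9 kcal/mol and that of the cyclopropyl member -58.3 kcal/mol: the cyclopropyl member is lower in reaction energy by 3.4 kcal/mol. In free energy the acetamido member shows a reaction energy of -35.5 kcal/mol, the cyclopropyl member one of -38.9 kcal/mol; the cyclopropyl member's reaction energy is the lower of the two, by 3.4 kcal/mol. Subtracting the acetamido member's reaction energy from the cyclopropyl member's gives the energy of a formal exchange: the cyclopropyl member's reaction forwards, the acetamido member's backwards. The acetamido member's reaction energy shifts by +19.4 kcal/mol between electronic energy and free energy; the cyclopropyl member's shifts by +19.4 kcal/mol: the difference stays at -3.4 kcal/mol, the same to the tenth. In this class, where 381 pairs of 354 reactions are counted, the median sizes are 18.6 kcal/mol for the shift of a reaction energy and 0.5 kcal/mol for the change of a difference; in eight pairs out of ten the change stays at 1.0 kcal/mol or less; of 298 pairs with a lower member in electronic energy, that member is still the lower in free energy in 278, the other one in none, and the call is too close in 20; that count includes this pair. If a further pair from the class is to be judged, carry the difference in electronic energy over unchanged; eight times out of ten the difference in free energy lies within 1.0 kcal/mol of that; the ranking is kept in 278 of 298 ranked pairs; one reaction energy alone shifts by 18.6 kcal/mol in the median, at least double the 0.5 kcal/mol of a difference; agreement between the two settings is counted; the accuracy of the harmonic treatment is a separate matter. In this pair the difference is the same to the tenth at both settings, within the rule's 1.0 kcal/mol; the cyclopropyl member stays the lower member, in electronic energy and in free energy.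

How often such an estimate holds was counted on some computed cases of the class; for further cases it may hold less often.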